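`C[N:4]1[C@H]2[C@H]3C[C@@H]1[C@H:8]32`

N4 carries a methyl group and C8 carries the hydrogen H8, as drawn in `C[N:4]1[C@H]2[C@H]3C[C@@H]1[C@H:8]32>>C[NH+:4]1[C@H]2[C@H]3C[C@@H]1[C-:8]32`. A hydrogen-nitrogen bond forms and a carbon-hydrogen bond breaks: this step and the other members of its class, steps that start from one molecule, taken from two public data sets and computed anew, share this pattern of bonds. For the class it counts which bonds change and which of them share an atom, nothing else in the molecule; no member has more than 9 non-hydrogen atoms.

The reactant is a neutral tertiary amine with seven non-hydrogen atoms: the methyl carbon and six atoms of a tricyclic skeleton. Beside the methyl group, N4 is bonded to two ring carbons, each bearing one hydrogen, and N4 itself bears none. Those same two carbons are also bonded to C8. N4 and C8 share no bond; with those two carbons they make up a four-membered ring, in which they stand opposite each other. C8 has a third ring carbon as its remaining neighbour. That third carbon completes a three-membered ring with C8 and one of the carbons next to N4. Through a methylene group it also completes an all-carbon four-membered ring with C8 and the other carbon next to N4. H8 leaves C8 for N4: the C8-H8 bond breaks and the new N4-H8 bond forms. In the product N4 bears the former H8 and a formal positive charge, while C8 bears a formal negative charge and has three ring carbons as its only neighbours.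

One level throughout, B3LYP-D3(BJ)/def2-SVP, gas phase, geometries and harmonic frequencies included; in this class one molecule passes through the saddle point; each barrier is taken from the minimum at the reactant end of the path. The zero-point energy is the vibrational energy left at absolute zero; the saddle point's share less the starting point's is added to the electronic barrier. In electronic energy the barrier is 93.9 kcal/mol, with zero-point energy 89.6 kcal/mol: this step's correction comes to -4.3 kcal/mol. The class is counted over 197 steps: their median correction is -3.7 kcal/mol, and four in five of them fall between -4.3 kcal/mol and -3.2 kcal/mol; the step told here lies at the lower end of that range. The rule to carry over: electronic barrier less 3.7 kcal/mol gives the barrier with zero-point energy, within 0.6 kcal/mol for at least four in five counted steps. Applied here the rule yields 90.2 kcal/mol, the calculation 89.6 kcal/mol; that leaves 0.6 kcal/mol, which is inside the margin.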